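Bonds to make and break in `C[C:1](C)=[O+:7][O-:8].CC(C)(CC#N)[SH:5]>>CC(C)(CC#N)[S:5][C:1](C)(C)[O:7][OH:8]`: C1-S5 and O8-H5 form, S5-H5 breaks.

The step drawn here, read from left to right, is an addition of the S-H bond of a single thiol molecule across a carbonyl oxide, computed in the gas phase.

Reading the left side: in `C[C:1](C)=[O+:7][O-:8]`, C1 carries two methyl groups and a double bond to O7. O7 has the formal plus charge, and O8, bonded to O7, has the formal minus charge. In `CC(C)([SH:5])CC#N`, S5 holds H5 and is bonded to a carbon that also carries two methyl groups and a cyanomethyl group.

On the right, in `CC(C)(CC#N)[S:5][C:1](C)(C)[O:7][OH:8]`, C1 has four single bonds: two to the methyl groups, one to S5, one to O7. So C1-O7 drops to a single bond and both formal charges are gone. O7 and O8 stay bonded to each other on both sides, and the new chain runs S5, C1, O7, O8, H5. The cyano group and the methyl groups stay as drawn. Worth noting for later: S5 stands in two of the three changing bonds, and so does H5. C1 and O8 both belong to the oxide, and they are the atoms that take up S5 and H5.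

Conventions for these notes. The bond orders are of Wiberg's kind, in the IAO basis and the charges are IAO charges. Unless something else is named, barriers are counted from the complex of the two partners and given in electronic energy, in the gas phase, at B3LYP-D3(BJ)/def2-SVP.

Keep an eye on C1, S5, H5 and O8. At 1% of the stretch of the path in which the bonds change, the electronic energy at B3LYP-D3(BJ)/def2-SVP in the gas phase is 2.4 kcal/mol above the complex of the two partners, with C1-S5 at 2.99 Å (bond order 0.07), O8-H5 at 1.79 Å (0.11), S5-H5 at 1.39 Å (0.86).

Where does the transition state lie? The transition state is reached at 30% of the stretch of the path in which the bonds change.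

How high does it stand? The calculation finds a 4.6 kcal/mol barrier above the complex of the two partners, in electronic energy at B3LYP-D3(BJ)/def2-SVP in the gas phase. Next to that figure it also gives a 6.6 kcal/mol barrier above the complex of the two partners, in electronic energy at ωB97M-V/def2-TZVP//B3LYP-D3(BJ)/def2-SVP in the gas phase.

How far have the three bonds come at that saddle point? The three forming and breaking bonds have made 29% of their change in bond order at the transition state, on average: by that measure (under 40% early, over 60% late) it is early; where it lies on the way, in per cent of the stretch, is another measure.

And the two bonds at H5: do they change together or one after the other? Along the path O8-H5 and S5-H5 change together. O8-H5 is half changed at 34% of the stretch of the path in which the bonds change, and S5-H5 is half changed at 34% of that stretch.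

Where does C1-S5 reach that mark? C1-S5 is half changed at 41% of that stretch. Along the path the bonds change in one stage.

Now C1-S5 again, with O8-H5 and S5-H5 beside it. At 73% of the stretch of the path in which the bonds change, the electronic energy at B3LYP-D3(BJ)/def2-SVP in the gas phase is 10.5 kcal/mol below the complex of the two partners, with C1-S5 at 2.29 Å (bond order 0.71), O8-H5 at 1.00 Å (0.74), S5-H5 at 2.08 Å (0.15).

The path goes on beyond the point at 73% of that stretch: the energy there is still 14.2 kcal/mol above the minimum at the product end of the path. The whole step comes out with a -24.7 kcal/mol reaction energy between the minima at the two ends of the path, in electronic energy at B3LYP-D3(BJ)/def2-SVP in the gas phase.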